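Question: how high is the barrier of the boat-shaped rearrangement of `[CH2:6]=[CH:4][O:3][CH2:1]/[CH:7]=[CH:9]/c1ccc(O)cc1` to `C=C[C@@H](CC=O)c1ccc(O)cc1`, and on what does the quoted value depend?

Start with the groups around the reacting atoms. C9 carries the para-hydroxyphenyl ring and is double-bonded to C7. C7 is joined to the methylene carbon C1, which hangs on the ether oxygen O3. O3 in turn bears the vinyl unit made of C4 and C6. In the step C6-C9 forms and O3-C1 breaks. C4-O3 rises to a double bond, the aldehyde carbonyl, and C1-C7 rises to a double bond, the terminal vinyl group. C6-C4 drops to a single bond and C7-C9 drops to a single bond. The reacting atoms form a ring of six atoms at the transition state, in the boat shape.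

The forecaster reasoned that trading the ether linkage for a carbonyl should release energy. It expected the release to be trimmed, since the aryl ring would no longer be conjugated with a double bond once C9 is saturated. For the barrier, the forecaster thought the aryl group on C9 could help the transition state somewhat. It also expected the boat arrangement to cost extra energy over a chair.

Now the energies need a convention: what follows is electronic energy at ωB97M-V/def2-TZVP on geometries from B3LYP-D3(BJ)/def2-SVP in the gas phase wherever nothing else is named, with each barrier counted from the reactant at its lowest located minimum. For the product side the calculation finds a reaction energy of -13.0 kcal/mol in electronic energy between the separate, relaxed molecules of the two sides at ωB97M-V/def2-TZVP//B3LYP-D3(BJ)/def2-SVP in the gas phase. The blind forecast of -14.0 kcal/mol for the reaction energy in electronic energy between the separate, relaxed molecules of the two sides at ωB97M-V/def2-TZVP//B3LYP-D3(BJ)/def2-SVP in the gas phase was 1.0 kcal/mol too low, which counts as a hit. The climb to the saddle point comes out as a 37.3 kcal/mol barrier in electronic energy above the reactant at its lowest located minimum at ωB97M-V/def2-TZVP//B3LYP-D3(BJ)/def2-SVP in the gas phase. On the height of the climb, the blind forecast of 33.0 kcal/mol for the barrier in electronic energy above the reactant at its lowest located minimum at ωB97M-V/def2-TZVP//B3LYP-D3(BJ)/def2-SVP in the gas phase was 4.3 kcal/mol too low.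

The starting point of the count is one choice. Counting along the path itself yields a 36.8 kcal/mol barrier in electronic energy above the minimum at the reactant end of the path at ωB97M-V/def2-TZVP//B3LYP-D3(BJ)/def2-SVP in the gas phase.

The level of theory is the other choice: with the saddle point and the minima on both sides kept as optimised at B3LYP-D3(BJ)/def2-SVP, the barrier in electronic energy above the reactant at its lowest located minimum in the gas phase comes to 30.7 kcal/mol at B3LYP-D3(BJ)/def2-SVP, 38.1 kcal/mol at M06-2X/6-311+G(d,p), 39.3 kcal/mol at M06-2X/def2-TZVP, 38.9 kcal/mol at ωB97X-D/def2-SVP and 37.3 kcal/mol at ωB97M-V/def2-TZVP. Against the level of the geometry itself, in electronic energy in the gas phase, the change from B3LYP-D3(BJ)/def2-SVP to M06-2X/6-311+G(d,p)//B3LYP-D3(BJ)/def2-SVP raises the barrier, counted from the reactant at its lowest located minimum, by 7.4 kcal/mol. With the other basis set, in electronic energy in the gas phase, the change from B3LYP-D3(BJ)/def2-SVP to M06-2X/def2-TZVP//B3LYP-D3(BJ)/def2-SVP raises the barrier, counted from the reactant at its lowest located minimum, by 8.7 kcal/mol. Finally, in electronic energy in the gas phase, the change from B3LYP-D3(BJ)/def2-SVP to ωB97X-D/def2-SVP//B3LYP-D3(BJ)/def2-SVP raises the barrier, counted from the reactant at its lowest located minimum, by 8.2 kcal/mol.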